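`C[C@H:4]1[CH:1]=[C:9](C=O)[CH2:5][C:3]1=[O:2]>>C/[CH:4]=[CH:1]/[C:9](C=O)=[CH2:5].[C-:3]#[O+:2]`

`C[C@H:4]1[CH:1]=[C:9](c2cccc(C#N)c2)[CH2:5][C:3]1=[O:2]>>C/[CH:4]=[CH:1]/[C:9](c1cccc(C#N)c1)=[CH2:5].[C-:3]#[O+:2]`

One class holds both reactions shown: taken from left to right as drawn, either one is a cheletropic loss of carbon monoxide from a cyclic ketone to a diene.

Common to the formyl member and the 3-cyanophenyl member is the kind of molecule on the left-hand side: one five-membered cyclic ketone with a methyl group and one double bond in the ring. Going round that ring gives C3, C4, C1, C9, C5 and back to C3. O2 is the ketone oxygen on C3, the methyl group stands on C4, and the ring double bond is C1-C9.

The right-hand side of each reaction holds two molecules: carbon monoxide, made up of C3 and O2, and an open-chain diene whose backbone runs C4, C1, C9, C5. For both members, the bonds that are gone are C4-C3 and C5-C3. C4-C1 rises to a double bond, C9-C5 rises to a double bond, and C1-C9 drops to a single bond. C3-O2, a double bond on the left-hand side, is drawn as a triple bond on the right-hand side.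

The one group changed from one member to the other stands on C9 on both sides of the reaction: a formyl group in the formyl member, a 3-cyanophenyl group in the 3-cyanophenyl member. C9 is itself an atom whose bonds change, and on the left-hand side it is bonded to C5, one of the two atoms that lose their bond to C3. The cyano group of the 3-cyanophenyl group stands further off, on a phenyl carbon two ring bonds from the carbon attached to C9.

The level B3LYP-D3(BJ)/def2-SVP and electronic energy are common to the four reaction energies; a reaction energy is, for both members, the difference between the separate, relaxed molecules of the two sides, left-hand side subtracted from right-hand side; reaction energies are ranked with their signs, the more negative being the lower, and not ranked at 1.0 kcal/mol or less apart; reactants and products keep their gas-phase structures, and the solvent model is applied to these in a single-point calculation.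

In the gas phase the formyl member shows a reaction energy of 28.5 kcal/mol, the 3-cyanophenyl member one of 29.8 kcal/mol, so that the formyl member lies 1.3 kcal/mol lower.

The formyl member's reaction energy in a conductor-like polarizable continuum model of toluene amounts to 30.1 kcal/mol, the 3-cyanophenyl member's to 31.3 kcal/mol: the formyl member is lower in reaction energy by 1.2 kcal/mol.

The difference, the 3-cyanophenyl member's reaction energy less the formyl member's, is itself a reaction energy: that of a formal exchange, the 3-cyanophenyl member's reaction run forwards and the formyl member's run backwards.

Between the gas phase and the conductor-like model of toluene the shifts in reaction energy are +1.6 kcal/mol for the formyl member, +1.5 kcal/mol for the 3-cyanophenyl member: the difference goes from +1.3 kcal/mol to +1.2 kcal/mol, a change of 0.1 kcal/mol.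

From 264 reactions of this class 320 pairs were formed and counted: a reaction energy shifts by 1.3 kcal/mol in the median, a difference by 0.2 kcal/mol (sizes only); eight in ten differences change by 0.4 kcal/mol at most; for the 192 pairs that can be ranked in the gas phase, the ranking in the conductor-like model of toluene is the same in 178, reversed in none and too close to call in 14; this pair was itself counted.

For a pair of the class that was not counted, estimate the difference in the conductor-like model of toluene by the one in the gas phase; eight times out of ten the two lie within 0.4 kcal/mol; the lower member stays the lower in 178 of 192 pairs that can be ranked; the 0.2 kcal/mol of a difference compares with 1.3 kcal/mol for a reaction energy on its own: at least double; whether the continuum model is right in itself, these counts do not say.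

In this pair the difference changes by 0.1 kcal/mol, within the rule's 0.4 kcal/mol; the ranking is the same both times: the formyl member lies lower in the gas phase and in the conductor-like model of toluene.

How often such an estimate holds was counted on some computed cases of the class; for further cases it may hold less often.

On the same geometries the more reliable ωB97M-V/def2-TZVP gives gas-phase reaction energies of +24.5 kcal/mol for the formyl member and +24.3 kcal/mol for the 3-cyanophenyl member. By those values the two reaction energies are too close to rank. In toluene, by the same solvent shifts as above, they become +26.1 kcal/mol for the formyl member and +25.8 kcal/mol for the 3-cyanophenyl member, so there the two reaction energies are too close to rank.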